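On seeing `Clc1cccc([C:4]([CH:6]=[C:10]=[O:9])=[O:7])c1.[CH2:8]=[O:2]>>Clc1cccc([C:4]2=[CH:6][C:10](=[O:9])[O:2][CH2:8][O:7]2)c1`, the forecaster reasoned that the ketene carbon C10 should be strongly electrophilic. As drawn, from left to right, this step is a [4+2] cycloaddition of an alpha-oxoketene with a carbonyl compound to a 1,3-dioxin-4-one. Partner A is `[O:9]=[C:10]=[CH:6][C:4](=[O:7])c1cccc(Cl)c1`, which bears C4, C6, O7, O9 and C10, and partner B is `[CH2:8]=[O:2]`, which bears O2 and C8. In the drawn structures, C4 carries the meta-chlorophenyl ring and the ketone oxygen O7, and C6 joins C4 to the ketene carbon C10, which bears O9. Partner B contributes its carbon C8 and its oxygen O2. Two bonds form, O7-C8 and C10-O2. C8-O2 drops to a single bond, O7-C4 drops to a single bond and C6-C10 drops to a single bond, while C4-C6 rises to a double bond. The product holds a six-membered ring.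

The forecaster reasoned that O2 could approach C10 in the molecular plane. It reasoned that O7 would donate an in-plane lone pair to C8. The forecaster argued that a cyclization of this kind should avoid the twisting of a true pericyclic boat. It expected the free-energy cost to come chiefly from bringing two molecules together and freezing their relative motion. The meta-chlorophenyl group was expected to reduce the donor ability of O7 slightly. The forecaster guessed a single figure for the barrier above the separated molecules. It expected C10-O2 to stand somewhat stretched beyond a single bond at the transition state, since O2 would be attacking a very electrophilic carbon. It expected O7-C8 to remain far from bonding, since it mistook the conjugated ketone oxygen for a weaker donor, though such an oxygen is normally more basic than that of formaldehyde. The forecaster concluded that the transition state should lie early on the path.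

The calculation locates a saddle point with a single imaginary frequency of 148i cm-1. Its geometry comes next, one forming bond at a time. The optimised structure has O7-C8 measuring 2.21 Å at the transition state. The forecast of 2.30 Å for O7-C8 was 0.09 Å too long, which counts as a hit. For comparison, the path ends with O7-C8 measuring 1.42 Å at the product end of the path. The saddle point also has C10-O2 measuring 2.17 Å at the transition state. The forecast of 1.90 Å for C10-O2 was 0.27 Å too short. The path ends here with C10-O2 measuring 1.38 Å at the product end of the path. Set side by side, O7-C8 at the transition state, 2.21 Å, is longer than C10-O2, 2.17 Å. O7-C8 makes up 28% of the stretching of the two forming bonds in the imaginary mode, and C10-O2 makes up 72% of the stretching of the two forming bonds in the imaginary mode.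

The frontier orbitals of the two molecules are the next matter. Partner A has the HOMO of partner A at -7.1 eV at B3LYP-D3(BJ)/def2-SVP and the LUMO of partner A at -2.1 eV at B3LYP-D3(BJ)/def2-SVP. Partner B has the HOMO of partner B at -7.4 eV at B3LYP-D3(BJ)/def2-SVP and the LUMO of partner B at -1.3 eV at B3LYP-D3(BJ)/def2-SVP. The gap from the HOMO of partner B to the LUMO of partner A at B3LYP-D3(BJ)/def2-SVP, 5.3 eV, is smaller than the gap from the HOMO of partner A to the LUMO of partner B at B3LYP-D3(BJ)/def2-SVP, 5.8 eV.

For the energies, what follows is free energy (harmonic, 1 atm) at B3LYP-D3(BJ)/def2-TZVP on geometries from B3LYP-D3(BJ)/def2-SVP in the gas phase wherever nothing else is named, with each barrier counted from the separated molecules. Between the two sides of the step lies a reaction energy in free energy (harmonic, 1 atm) between the separate, relaxed molecules of the two sides at B3LYP-D3(BJ)/def2-TZVP//B3LYP-D3(BJ)/def2-SVP in the gas phase that comes to -11.2 kcal/mol. The medium comes next. Going from the gas phase to a conductor-like polarizable continuum model of toluene at B3LYP-D3(BJ)/def2-SVP, in electronic energy, raises the barrier, counted from the separated molecules, by 1.6 kcal/mol. Going from the gas phase to a conductor-like polarizable continuum model of acetonitrile at B3LYP-D3(BJ)/def2-SVP, in electronic energy, raises the barrier, counted from the separated molecules, by 2.9 kcal/mol. The height of the saddle point itself remains, in the gas phase, across several methods. With the saddle point and the minima on both sides kept as optimised at B3LYP-D3(BJ)/def2-SVP, the barrier in free energy (harmonic, 1 atm) above the separated molecules in the gas phase comes to 11.6 kcal/mol at B3LYP-D3(BJ)/def2-SVP, 11.7 kcal/mol at B3LYP-D3(BJ)/6-31G(d), 16.6 kcal/mol at ωB97M-V/def2-TZVP, 15.0 kcal/mol at ωB97X-D/def2-SVP and 14.9 kcal/mol at B3LYP-D3(BJ)/def2-TZVP. The blind forecast of 19.0 kcal/mol for the barrier in free energy (harmonic, 1 atm) above the separated molecules at B3LYP-D3(BJ)/def2-TZVP//B3LYP-D3(BJ)/def2-SVP in the gas phase was 4.1 kcal/mol too high.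

Turning to the bonds themselves, the charges are IAO charges and the bond orders are of Wiberg's kind, in the IAO basis, at B3LYP-D3(BJ)/def2-SVP. Partner A carries a net charge of -0.01 e on partner A at the transition state, and partner B carries a net charge of 0.01 e on partner B at the transition state. The forming bonds appear as O7-C8 with a bond order of 0.16 at the transition state and C10-O2 with a bond order of 0.16. Further bonds between the ring atoms show O7-C4 with a bond order of 1.64, C6-C10 with a bond order of 1.49 and C8-O2 with a bond order of 1.78. The link between the ketone carbon and C6 shows C4-C6 with a bond order of 1.16. O7-C8 has made 14% of its change in bond order, and C10-O2 has made 16% of its change in bond order. On average the two forming bonds stand at 15% of their change in bond order. The blind forecast that the transition state would be early holds: this is an early transition state.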